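`O=[S:9]1(=O)[CH2:1][C:6](c2ccc(F)cc2)=[C:7](C(F)(F)F)[CH2:3]1`

The ring of the reactant has five atoms: the sulfur S9, which carries two oxygen atoms, the methylene carbons C1 and C3 on either side of it, and the carbons C6 and C7, joined by a double bond. C6 bears a para-fluorophenyl group and stands next to C1; C7 bears a trifluoromethyl group and stands next to C3. Both groups thus sit one atom away from the carbons bound to sulfur, and neither is attached to S9 itself. The reaction as drawn is `O=[S:9]1(=O)[CH2:1][C:6](c2ccc(F)cc2)=[C:7](C(F)(F)F)[CH2:3]1>>O=[S:9]=O.Fc1ccc([C:6](=[CH2:1])[C:7](C(F)(F)F)=[CH2:3])cc1`. The step drawn here, read from left to right, is a cheletropic loss of sulfur dioxide from a 3-sulfolene to a diene. Reading the two sides against each other, C1-S9 and C3-S9 break, C1-C6 and C7-C3 gain double-bond character, and C6-C7 drops to a single bond; the sulfur leaves with both of its oxygen atoms.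

The forecaster reasoned that the para-fluorophenyl group would conjugate with the new double bond and lower the energy of the transition state somewhat. The trifluoromethyl group was expected to pull electron density from the diene and raise the barrier slightly. For the overall energy it reasoned that two carbon-sulfur bonds would be traded for one further carbon-carbon pi bond and a reorganised sulfur-oxygen framework. The forecaster expected this trade to leave the products below the reactant in electronic energy, and it thought that entropy would do the main work in driving off sulfur dioxide.

How high is the climb to the saddle point? Unless something else is named, an energy here is an electronic energy at ωB97M-V/def2-TZVP on geometries from B3LYP-D3(BJ)/def2-SVP in the gas phase, and a barrier is counted from the reactant at its lowest located minimum. The calculation finds a 34.5 kcal/mol barrier in electronic energy above the reactant at its lowest located minimum at ωB97M-V/def2-TZVP//B3LYP-D3(BJ)/def2-SVP in the gas phase. The blind forecast of 33.0 kcal/mol for the barrier in electronic energy above the reactant at its lowest located minimum at ωB97M-V/def2-TZVP//B3LYP-D3(BJ)/def2-SVP in the gas phase was 1.5 kcal/mol too low, which counts as a hit.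

The level of theory can be varied on fixed structures. On the geometries optimised at B3LYP-D3(BJ)/def2-SVP, the saddle point's and those of the minima on both sides, the barrier in electronic energy above the reactant at its lowest located minimum in the gas phase comes to 20.3 kcal/mol at B3LYP-D3(BJ)/def2-SVP, 30.6 kcal/mol at M06-2X/6-31G(d), 35.4 kcal/mol at ωB97X-D/def2-TZVP and 34.5 kcal/mol at ωB97M-V/def2-TZVP. The two shifts against the level of the geometries come next. Set against B3LYP-D3(BJ)/def2-SVP, M06-2X/6-31G(d)//B3LYP-D3(BJ)/def2-SVP raises the barrier, counted from the reactant at its lowest located minimum, by 10.3 kcal/mol, both in electronic energy in the gas phase. Set against B3LYP-D3(BJ)/def2-SVP, ωB97X-D/def2-TZVP//B3LYP-D3(BJ)/def2-SVP raises the barrier, counted from the reactant at its lowest located minimum, by 15.1 kcal/mol, both in electronic energy in the gas phase.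

Where the step leads is the last question. The path has a reaction energy in electronic energy between the minima at the two ends of the path at ωB97M-V/def2-TZVP//B3LYP-D3(BJ)/def2-SVP in the gas phase that comes to 12.4 kcal/mol. The same path has a reaction energy in electronic energy between the minima at the two ends of the path at B3LYP-D3(BJ)/def2-SVP in the gas phase that comes to 0.5 kcal/mol. The separated products have a reaction energy in electronic energy between the separate, relaxed molecules of the two sides at ωB97M-V/def2-TZVP//B3LYP-D3(BJ)/def2-SVP in the gas phase that comes to 16.4 kcal/mol. The blind forecast of -4.0 kcal/mol for the reaction energy in electronic energy between the separate, relaxed molecules of the two sides at ωB97M-V/def2-TZVP//B3LYP-D3(BJ)/def2-SVP in the gas phase was 20.4 kcal/mol too low.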